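Start with the drawing, `CO[Si](OC)(OC)[C@H:7]([CH:1]=[CH2:9])[O:5][C:2]#[N:6]`. C7 is a crowded little carbon in terms of what hangs on it: a trimethoxysilyl group, one hydrogen, the vinyl group made of C1 and C9, and the oxygen O5 of a cyanate. O5 is tied to C2, and C2 carries the terminal nitrogen N6 through a triple bond. C9 is the free methylene end of the vinyl group. In the product, `CO[Si](OC)(OC)/[CH:7]=[CH:1]\[CH2:9][N:6]=[C:2]=[O:5]`, the silyl group sits on an alkene carbon and the nitrogen is attached to C9.

Reading one drawing against the other gives the list of changes. O5-C7 breaks. N6-C9 forms. C7-C1 rises to a double bond, and C1-C9 drops to a single bond. Within the cyanate, C2-O5 rises to a double bond while N6-C2 drops to a double bond, which leaves an isocyanate. The reacting atoms form a ring of six atoms at the transition state.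

What would one expect from the structures alone? The forecaster reasoned that all six atoms would trade their bonding in one cyclic sweep, so it expected a single transition state and no intermediate. The forecaster thought the cyanate would leave readily and that the silyl group on C7 could tolerate positive charge on the allyl part, so the carbon-oxygen bond should give way ahead of the carbon-nitrogen bond being made. The forecaster judged the isocyanate to be the more stable partner, and it reasoned that a strongly downhill step should have a saddle point close to the reactant. For the height, the forecaster pictured a rearrangement that would need mild heating, with some help expected from the silyl group.

Now the path itself. As conventions, barriers are counted from the minimum at the reactant end of the path; unless something else is named they are given in electronic energy, in the gas phase, at B3LYP-D3(BJ)/def2-SVP, and the bond orders are of Wiberg's kind, in the IAO basis.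

Look at the two ends of the six-atom ring near the start of the stretch, the oxygen on C7 and the nitrogen opposite C9: at 2% of the stretch of the path in which the bonds change the electronic energy at B3LYP-D3(BJ)/def2-SVP in the gas phase is 5.0 kcal/mol above the minimum at the reactant end of the path, with N6-C9 at 2.91 Å (bond order 0.02), O5-C7 at 1.59 Å (0.74).

Where is the top? In the calculation, the transition state comes at 31% of the stretch of the path in which the bonds change. The climb to it is a barrier in electronic energy above the minimum at the reactant end of the path at B3LYP-D3(BJ)/def2-SVP in the gas phase that comes to 10.2 kcal/mol. Energies recomputed on the same geometries show a barrier in electronic energy above the minimum at the reactant end of the path at ωB97M-V/def2-TZVP//B3LYP-D3(BJ)/def2-SVP in the gas phase that comes to 14.8 kcal/mol. On the height, the blind forecast of 22.0 kcal/mol for the barrier in electronic energy above the minimum at the reactant end of the path at B3LYP-D3(BJ)/def2-SVP in the gas phase came out 11.8 kcal/mol too high. As to the place of the saddle point, the blind forecast that the transition state would be early holds: judged by how far the bond changes have come, the transition state is early.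

Next, the same two contacts at the saddle point: at the transition state, N6-C9 is less advanced than O5-C7. Followed over the whole stretch, O5-C7 reaches half of its change at 27% of the stretch of the path in which the bonds change, whereas N6-C9 reaches half of its change at 64% of that stretch. Concerning the sequence: the blind forecast that O5-C7 would change before N6-C9 along the path holds: along the path O5-C7 changes before N6-C9.

Past the top, the thing to watch is how the nitrogen stands to C9 once the oxygen has moved off C7: at 75% of the stretch of the path in which the bonds change the electronic energy at B3LYP-D3(BJ)/def2-SVP in the gas phase is 5.9 kcal/mol below the minimum at the reactant end of the path, with N6-C9 at 1.82 Å (bond order 0.66), O5-C7 at 2.52 Å (0.05).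

That leaves the overall shape of the profile. The blind forecast that the path would run in one stage holds: the path has a single stage.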